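Start with what is drawn. The first molecule, `C1CC1[N+:2](=[CH2:9])[O-:8]`, has a positively charged nitrogen, N2, which carries three things: a cyclopropyl ring, a negatively charged oxygen, O8, and a double bond to an unsubstituted methylene carbon, C9. The second molecule, `C[C:1]#[CH:6]`, is a terminal alkyne. Its inner carbon C1 bears a methyl group, and its outer carbon C6 bears only a hydrogen.

The product is `C[C:1]1=[CH:6][CH2:9][N:2](C2CC2)[O:8]1`, a ring of five atoms as drawn, in which the cyclopropyl group still hangs on N2 and the methyl group still sits on C1. Reading from one side to the other, C9-C6 forms and O8-C1 forms. So the methylene end joins the hydrogen-bearing alkyne carbon, and the oxygen joins the methyl-bearing one. C9-N2 drops to a single bond, and the triple bond C6-C1 is left as a double bond inside the new ring. The formal charges on N2 and O8 are gone in the product.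

At the saddle point the reacting atoms form a ring of five atoms. That saddle point, and the minima on both sides of it, were optimised at B3LYP-D3(BJ)/def2-SVP; every other level named below is a single point on those same structures.

How high is the climb to this saddle point, and how does the answer depend on the level that is asked? A convention comes before any energy: barriers are counted from the separated molecules; unless something else is named they are given in electronic energy, in the gas phase, at B3LYP-D3(BJ)/def2-SVP. With the geometry's own level, the calculation finds a barrier of 9.3 kcal/mol in electronic energy above the separated molecules at B3LYP-D3(BJ)/def2-SVP in the gas phase. The ring closure comes with a -50.5 kcal/mol reaction energy in electronic energy between the separate, relaxed molecules of the two sides at B3LYP-D3(BJ)/def2-SVP in the gas phase.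

What do the two single points with the second functional say? With its first basis set, the result is a barrier of 11.2 kcal/mol in electronic energy above the separated molecules at M06-2X/6-31G(d)//B3LYP-D3(BJ)/def2-SVP in the gas phase. As for the shift, set against B3LYP-D3(BJ)/def2-SVP, M06-2X/6-31G(d)//B3LYP-D3(BJ)/def2-SVP raises the barrier, counted from the separated molecules, by 1.9 kcal/mol, both in electronic energy in the gas phase. The same single point has a -56.6 kcal/mol reaction energy in electronic energy between the separate, relaxed molecules of the two sides at M06-2X/6-31G(d)//B3LYP-D3(BJ)/def2-SVP in the gas phase.

With the second basis set, the computed value is a barrier of 15.1 kcal/mol in electronic energy above the separated molecules at M06-2X/def2-TZVP//B3LYP-D3(BJ)/def2-SVP in the gas phase. Set against B3LYP-D3(BJ)/def2-SVP, M06-2X/def2-TZVP//B3LYP-D3(BJ)/def2-SVP raises the barrier, counted from the separated molecules, by 5.8 kcal/mol, both in electronic energy in the gas phase. Product formation here carries a -49.1 kcal/mol reaction energy in electronic energy between the separate, relaxed molecules of the two sides at M06-2X/def2-TZVP//B3LYP-D3(BJ)/def2-SVP in the gas phase.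

The remaining level is the third functional. It yields a barrier of 11.2 kcal/mol in electronic energy above the separated molecules at PBE0-D3(BJ)/def2-TZVP//B3LYP-D3(BJ)/def2-SVP in the gas phase, along with a -53.6 kcal/mol reaction energy in electronic energy between the separate, relaxed molecules of the two sides at PBE0-D3(BJ)/def2-TZVP//B3LYP-D3(BJ)/def2-SVP in the gas phase. Set against B3LYP-D3(BJ)/def2-SVP, PBE0-D3(BJ)/def2-TZVP//B3LYP-D3(BJ)/def2-SVP raises the barrier, counted from the separated molecules, by 2.0 kcal/mol, both in electronic energy in the gas phase.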